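`CC[C:10]1=[C:3](C(=O)OC)[C:8](=[O:4])[C:2](=[O:6])[N:5]1C>>CC/[C:10]([C:3](C(=O)OC)=[C:8]=[O:4])=[N:5]\C.[C-:2]#[O+:6]`

`COC(=O)[C:3]1=[C:10](C(F)(F)F)[N:5](C)[C:2](=[O:6])[C:8]1=O>>COC(=O)[C:3](/[C:10](C(F)(F)F)=[N:5]/C)=[C:8]=O.[C-:2]#[O+:6]`

As drawn, from left to right, either reaction is a loss of carbon monoxide from a pyrrole-2,3-dione to an imidoylketene.

Common to the ethyl member and the trifluoromethyl member is a five-membered ring of one nitrogen and four carbons, with two adjacent carbonyl groups. Going round the ring, N5 carries a methyl group and is bonded to C2, the amide carbonyl carbon with its oxygen O6. C2 is bonded to C8, the ketone carbon, and C8 to C3, which carries a methyl ester group. C3 is joined by a double bond to C10, and C10 is bonded to N5. In both members two bonds break, N5-C2 and C2-C8, and no new bond forms between atoms that were apart. C2 and O6 leave the ring as carbon monoxide, the first product, with C2-O6 going from the double bond of the reactant to the triple bond of that molecule. In the open chain that is the second product, C3-C10 drops to a single bond, N5-C10 rises to a double bond, and C8-C3 rises to a double bond, which makes up the ketene end at C8. The one group changed is the substituent on C10: ethyl in the ethyl member, trifluoromethyl in the trifluoromethyl member. C10 keeps all its neighbours and is an end of both N5-C10 and C3-C10; it stands next to N5, an atom that loses a bond.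

Both kinds of energy are computed on one set of geometries, optimised at B3LYP-D3(BJ)/def2-SVP, with the harmonic frequencies from there; both members' barriers are counted from the reactant at its lowest located minimum; the level B3LYP-D3(BJ)/def2-SVP and the gas phase apply to every barrier here; a gap is called only where it is larger than 1.0 kcal/mol; the free energies are for 298.15 K, each molecule taken as an ideal gas at 1 atm. The ethyl member comes to a barrier of 48.4 kcal/mol in electronic energy, the trifluoromethyl member to one of 43.3 kcal/mol; between the two lies a gap of 5.1 kcal/mol, the trifluoromethyl member being the lower. The barriers in free energy are 43.7 kcal/mol for the ethyl member and 39.3 kcal/mol for the trifluoromethyl member, a gap of 4.4 kcal/mol with the trifluoromethyl member as the lower. With the change of the kind of energy the ethyl member's barrier moves by -4.7 kcal/mol and the trifluoromethyl member's by -4.0 kcal/mol; the trifluoromethyl member's barrier less the ethyl member's makes a gap of -5.1 kcal/mol before the change and of -4.4 kcal/mol after, a move of 0.7 kcal/mol. With 218 pairs of 155 reactions of this class counted, by size, the median move is 4.6 kcal/mol for a barrier and 0.3 kcal/mol for a gap, and eight gaps of ten move by 0.7 kcal/mol or less; among the 152 pairs with a called gap in electronic energy the order is the same in free energy for 146, the other way round for none and too close to call for 6; this pair is among those counted. Turning to a further pair of the class, the gap in electronic energy stands for the gap in free energy, give or take 0.7 kcal/mol in eight cases of ten; a single barrier is another matter: its median move, 4.6 kcal/mol, is at least twice the gap's, 0.3 kcal/mol; the 0.7 kcal/mol comes from the spread of the gaps' moves and says nothing of the error of the harmonic treatment. With 0.7 kcal/mol, the move of this pair's gap lies within the allowance of 0.7 kcal/mol; the trifluoromethyl member has the lower barrier in electronic energy and in free energy alike: the order holds.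

How often such an estimate holds was counted on some computed cases of the class; for further cases it may hold less often.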